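In `C[C:8](Cl)=[C:9]=O.CCC(C)=[C:3]=[O:7]>>CC/C(C)=[C:3]1/[C@@:8](C)(Cl)[C:9](=O)[O:7]1` the bonds to be made are C8-C3 and C9-O7, and C8-C9 and C3-O7 each drop to a single bond. The step drawn here, read from left to right, is a [2+2] cycloaddition of two ketenes to a 4-alkylidene beta-lactone (the diketene type). One partner, `C[C:8](Cl)=[C:9]=O`, is a ketene whose substituted end, C8, carries a methyl group and a chlorine atom and is double-bonded to the central carbon C9. C9 in turn holds a doubly bonded oxygen atom that bears no label, and that oxygen gains no new partner in this step. The other partner, `CCC(C)=[C:3]=[O:7]`, is also a ketene: its central carbon C3 is double-bonded to O7 on one side and, on the other, to a carbon that carries a methyl group and an ethyl group. None of C3, C8 and C9 carries a hydrogen atom. The new links pair the substituted end of one ketene with the central carbon of the other, at C8-C3, and the central carbon of the one with the oxygen of the other, at C9-O7. That product, `CC/C(C)=[C:3]1\[O:7][C:9](=O)[C@:8]1(C)Cl`, holds a new four-membered ring of C3, C8, C9 and O7. In this ring, C8 is a saturated carbon that keeps its methyl group and chlorine atom, C9 is a carbonyl carbon, O7 is the ring oxygen, and C3 bears the double bond to the carbon with the methyl and ethyl groups. Electronic energies in the gas phase, barriers from the separated molecules; both levels on geometries from B3LYP-D3(BJ)/def2-SVP. Between B3LYP/def2-SVP and B3LYP-D3(BJ)/def2-SVP this step's barrier moves by -7.1 kcal/mol: from 25.4 kcal/mol to 18.3 kcal/mol. In its class, 266 steps computed alike, the same change comes to -6.1 kcal/mol in the median and to between -7.6 kcal/mol and -4.8 kcal/mol in eight of ten: this step lies inside that span. The barrier at B3LYP/def2-SVP with the class's median added came within 1.5 kcal/mol of the barrier at B3LYP-D3(BJ)/def2-SVP in eight of ten or more of these steps: allow for as much on a next step of the class. For this step too the sum came within the allowance: 19.3 kcal/mol, 1.0 kcal/mol from its barrier at B3LYP-D3(BJ)/def2-SVP.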